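Look first at what you can read off the two drawings, `[H]/N=[C:1](/[NH2:9])[NH:6][C:4]#N` and `[H]/N=[C:1](/[NH:9]C)[NH:6][C:4]#N`. In both, C1 carries three nitrogens, and one of them, N6, bears the cyano group with its carbon C4. What differs? The group on N9: hydrogen in the hydrogen member, methyl in the methyl member.

Where does that group sit relative to the reacting atoms? Right on one of them. N9-C4 forms, N6-C4 breaks, C1-N9 breaks and N6-C1 rises to a double bond, and C1, N9, C4 and N6 make a ring of four atoms at the transition state. For the hydrogen member you can write the whole step as `[H]/N=[C:1](/[NH2:9])[NH:6][C:4]#N>>N=[C:1]=[NH:6].N#[C:4][NH2:9]`.

What would you expect from the structures alone? The forecaster reasoned that a methyl on N9 would make that nitrogen a better nucleophile toward C4. It reasoned that the attack on C4 should be the motion that governs the rate and that a methyl would help that motion most. The forecaster assumed that the same methyl would also hold the reactant together a little more tightly, which would offset part of the advantage. The forecaster concluded that the methyl member would have the lower barrier, and it guessed a size for the gap.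

Unless something else is named, an energy here is an electronic energy at ωB97M-V/def2-TZVP on geometries from B3LYP-D3(BJ)/def2-SVP in the gas phase, and a barrier is counted from the minimum at the reactant end of the path. On the direction of the effect, the blind forecast that the methyl member would have the lower barrier holds: the barrier in electronic energy above the minimum at the reactant end of the path at ωB97M-V/def2-TZVP//B3LYP-D3(BJ)/def2-SVP in the gas phase for the hydrogen member, 64.6 kcal/mol, is higher than that for the methyl member, 55.2 kcal/mol. The blind forecast of 2.0 kcal/mol for the gap by which the methyl member would lie below the other, both barriers taken in electronic energy above the minimum at the reactant end of the path at ωB97M-V/def2-TZVP//B3LYP-D3(BJ)/def2-SVP in the gas phase, came out 7.4 kcal/mol too small. Going from hydrogen to methyl on N9, the calculation finds that the barrier in electronic energy above the minimum at the reactant end of the path at ωB97M-V/def2-TZVP//B3LYP-D3(BJ)/def2-SVP in the gas phase of the methyl member lies 9.4 kcal/mol below that of the hydrogen member.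

Now the transition states, starting at the atom that carries the change. By bond order is meant the Wiberg bond order in the IAO basis, by charge the IAO charge, at B3LYP-D3(BJ)/def2-SVP. What charge sits on N9? In the calculation, the charge on N9 at the transition state of the methyl member, -0.10 e, is more positive than that at the transition state of the hydrogen member, -0.24 e.

Then the bonds, one at a time. N9-C4 is the new bond on the changed atom: how does it stand against N6-C4, the bond that C4 gives up? At the transition state of the hydrogen member, N9-C4 and N6-C4 are about equally far along, and N9-C4 and N6-C4 are about equally far along at the transition state of the methyl member. And against C1-N9, the other bond that breaks? N9-C4 is further along than C1-N9 at the transition state of the hydrogen member, and N9-C4 is further along than N9-C1 at the transition state of the methyl member. That leaves the two breaking bonds, set beside each other. At the transition state of the hydrogen member, C1-N9 is less advanced than N6-C4, and at the transition state of the methyl member, N9-C1 is less advanced than N6-C4.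

Where on the path do you stand? The transition state is central in both members. And the remaining measures of the saddle point? The two members are about the same in the mean share of their change in bond order that the three forming and breaking bonds have made, the charge on C4, the charge on N6, the charge on C1 and the synchronicity, all at the transition state.

Where does the step end? Computed for both members, the reaction energy in electronic energy between the minima at the two ends of the path at ωB97M-V/def2-TZVP//B3LYP-D3(BJ)/def2-SVP in the gas phase for the hydrogen member, 12.9 kcal/mol, is higher than that for the methyl member, 10.7 kcal/mol.

One last pair of numbers remains. The calculation also gives a barrier of 64.9 kcal/mol in electronic energy above the minimum at the reactant end of the path at B3LYP-D3(BJ)/def2-SVP in the gas phase for the hydrogen member. Beside it stands a barrier of 56.3 kcal/mol in electronic energy above the minimum at the reactant end of the path at B3LYP-D3(BJ)/def2-SVP in the gas phase for the methyl member.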